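`CS(=O)(=O)[N:5]=[N+:6]=[N-:7].Brc1ccc([C:2]#[CH:1])cc1>>CS(=O)(=O)[n:5]1[n:6][n:7][cH:1][c:2]1-c1ccc(Br)cc1`

`C=C[N:5]=[N+:6]=[N-:7].Brc1ccc([C:2]#[CH:1])cc1>>C=C[n:5]1[n:6][n:7][cH:1][c:2]1-c1ccc(Br)cc1`

The two reactions drawn here belong to one class: read from left to right, each is a 1,3-dipolar cycloaddition of an azide to an alkyne.

Both members start from the same alkyne: a benzene ring with bromine on one carbon and, on the carbon opposite, a two-carbon alkyne unit. C2 of the alkyne is bonded to the benzene ring, and C1 is the end carbon, carrying a hydrogen. The other partner in each case is an azide, a chain of three nitrogens: N5 carries the group, N6 in the middle has a formal plus charge, and N7 at the end has a formal minus charge.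

The methylsulfonyl member and the vinyl member make the same connections. N5 bonds to C2 and N7 bonds to C1, so two new bonds form and a ring closes. No bond breaks as drawn. C2-C1 stops being a triple bond and becomes a ring bond.

The one thing changed is the group on N5. In the methylsulfonyl member it is a sulfur carrying a methyl and two oxygens, bonded to N5 through the sulfur. In the vinyl member it is a two-carbon unit with a carbon-carbon double bond, bonded to N5 through one of those carbons. Either way, the group stands directly on an atom that takes on a new bond.

Each product is a five-membered triazole ring made of N5, N6, N7, C1 and C2. C1 keeps its hydrogen, C2 keeps the bromophenyl ring, and N5, right beside C2, keeps its group.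

Every barrier below is an electronic energy at B3LYP-D3(BJ)/def2-SVP; the energies in both media rest on the geometries optimised in the gas phase; which barrier is the lower is said only for gaps over 1.0 kcal/mol; the two barriers have the same kind of zero: the separated molecules. The methylsulfonyl member comes to a barrier of 12.3 kcal/mol in the gas phase, the vinyl member to one of 13.5 kcal/mol; the methylsulfonyl member's is the lower by 1.2 kcal/mol. In a conductor-like polarizable continuum model of acetonitrile, the methylsulfonyl member has a barrier of 15.2 kcal/mol and the vinyl member one of 15.4 kcal/mol, a gap of 0.2 kcal/mol: too close to call. The barriers move by +2.9 kcal/mol for the methylsulfonyl member and by +1.9 kcal/mol for the vinyl member between the gas phase and the conductor-like model of acetonitrile; with its sign, as the vinyl member's barrier less the methylsulfonyl member's, the gap reads +1.2 kcal/mol and then +0.2 kcal/mol: a move of 1.0 kcal/mol. Among 420 counted pairs that 327 reactions of the class form, 2.0 kcal/mol is the median size of a barrier's move and 0.3 kcal/mol that of a gap's; eight of ten gaps move by 0.8 kcal/mol or less; the order that is called in the gas phase, in 226 pairs, stands in the conductor-like model of acetonitrile in 185, is turned round in none and is too close to call in 41; the count takes in this pair too. With a further pair of the class in view, the gap in the conductor-like model of acetonitrile is estimated as the gap in the gas phase, plus or minus 0.8 kcal/mol in eight cases of ten; a single barrier is another matter: its median move, 2.0 kcal/mol, is at least twice the gap's, 0.3 kcal/mol; what is counted is what the change of medium does to a pair's gap, not the error of the continuum model. The gap of this pair moves by 1.0 kcal/mol, which lies beyond the 0.8 kcal/mol that covers eight cases of ten; the methylsulfonyl member has the lower barrier in the gas phase; in the conductor-like model of acetonitrile the two are too close to call.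

How often such an estimate holds was counted on some computed cases of the class; for further cases it may hold less often.

Outside that comparison, on the same geometries, the more reliable ωB97M-V/def2-TZVP gives gas-phase barriers of 20.3 kcal/mol for the methylsulfonyl member and 19.9 kcal/mol for the vinyl member. By those values the two barriers are too close to rank. In acetonitrile, by the same solvent shifts as above, they become 23.2 kcal/mol for the methylsulfonyl member and 21.8 kcal/mol for the vinyl member, so there the vinyl member has the lower barrier.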